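`C/[N+:5]([CH2-:4])=[CH:1]/[C:8](C)=O.CO[CH:7]=[CH2:9]>>CO[C@H:7]1[C@@H:1]([C:8](C)=O)[N:5](C)[CH2:4][CH2:9]1`

`C/[N+:5]([CH2-:4])=[CH:1]/[C:8](C)=O.C[CH:7]=[CH2:9]>>C[N:5]1[CH2:4][CH2:9][C@@H:7](C)[C@H:1]1[C:8](C)=O`

One class holds both reactions shown: taken from left to right as drawn, either one is a 1,3-dipolar cycloaddition of an azomethine ylide to an alkene.

The methoxy member and the methyl member have the same azomethine ylide on the left-hand side. It carries a methyl group on N5 and an acetyl group on C1, with C8 as the carbonyl carbon of that acetyl group. N5 bears the positive charge and a double bond to C1, and C4 is a methylene end with the negative charge. Beside the ylide stands an alkene with C7 and C9 as its double-bonded carbons: methyl vinyl ether in the methoxy member, propene in the methyl member. The right-hand side of each member is one uncharged molecule, with a saturated five-membered ring of N5, C1, C7, C9 and C4. Two new bonds stand there, C1-C7 and C4-C9. C7-C9 drops to a single bond. The double bond on N5 is gone, and so are both formal charges. The one group that differs is on C7: a methoxy group, bound through its oxygen, in the methoxy member, and a methyl group in the methyl member. On either side this group stands directly on C7, an atom whose bonds change: on the left an alkene carbon bound to C9, on the right a ring carbon bound to C1 and C9.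

What is compared throughout is the electronic reaction energy in the gas phase; a difference of 1.0 kcal/mol or less is too close to call; above that, the lower reaction energy is the more negative or less positive one; one definition serves both members: right-hand side less left-hand side, taken between the separate, relaxed molecules of the two sides; structures are not part of the comparison: reactants and products are those optimised at B3LYP-D3(BJ)/def2-SVP for both levels.

At M06-2X/def2-TZVP the reaction energy of the methoxy member is -49.0 kcal/mol and that of the methyl member -52.3 kcal/mol; the methyl member's reaction energy is the lower of the two, by 3.3 kcal/mol.

For the reaction energy at ωB97M-V/def2-TZVP the calculation returns -53.4 kcal/mol for the methoxy member and -56.1 kcal/mol for the methyl member; the difference comes to 2.7 kcal/mol, and the lower value belongs to the methyl member.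

Subtracting the methoxy member's reaction energy from the methyl member's gives the energy of a formal exchange: the methyl member's reaction forwards, the methoxy member's backwards.

On going from M06-2X/def2-TZVP to ωB97M-V/def2-TZVP the reaction energy of the methoxy member shifts by -4.4 kcal/mol, the one of the methyl member by -3.8 kcal/mol: the difference goes from -3.3 kcal/mol to -2.7 kcal/mol, a change of 0.6 kcal/mol.

In this class, where 603 pairs of 487 reactions are counted, by size, reaction energies shift by 4.4 kcal/mol in the median and differences change by 0.3 kcal/mol; eight in ten differences change by no more than 0.7 kcal/mol; for the 473 pairs that can be ranked at M06-2X/def2-TZVP, the ranking at ωB97M-V/def2-TZVP is the same in 445, reversed in none and too close to call in 28; the pairs counted for the class include this pair.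

If a further pair from the class is to be judged, carry the difference at M06-2X/def2-TZVP over unchanged; eight times out of ten the difference at ωB97M-V/def2-TZVP lies within 0.7 kcal/mol of that; the lower member stays the lower in 445 of 473 pairs that can be ranked; a difference changes by 0.3 kcal/mol in the median, a reaction energy on its own shifts by 4.4 kcal/mol: at least twice as much; the accuracy of either level is not what these counts test.

This pair: a change of 0.6 kcal/mol in the difference, within the 0.7 kcal/mol that covers eight pairs in ten; and the methyl member keeps the lower reaction energy from M06-2X/def2-TZVP to ωB97M-V/def2-TZVP.

How often such an estimate holds was counted on some computed cases of the class; for further cases it may hold less often.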